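What leaves the ring in this step, and what stands on each side of the arrow?

Take the groups off the drawing: `CC(=O)O[C:8]1=[CH:5][CH2:6][C:3](=O)[O:4][C@@H:7]1C>>CC(=O)O/[C:8]([CH:5]=[CH2:6])=[CH:7]\C.O=[C:3]=[O:4]`. The step drawn here, read from left to right, is a retro-hetero-Diels-Alder loss of carbon dioxide from a 3,6-dihydro-2-pyranone to a diene.

The left side holds one molecule, a six-membered ring with an ester linkage built into it. An acetoxy group stands on C8, a carbon of the ring double bond C5-C8. A methyl group stands on the neighbouring carbon C7, the one stereocentre of the molecule, which also holds the ring oxygen O4. The carbonyl carbon C3 lies between O4 and the methylene carbon C6.

The right side holds two molecules. One is an open chain in which C6, C5, C8 and C7 form the diene, with C6 as its methylene end and the methyl group on its other end, C7. The other is carbon dioxide, built from C3, O4 and the carbonyl oxygen of C3.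

Two bonds break, C6-C3 and C7-O4, and the product side holds no connection between atoms that the left side lacks. C6-C5 rises to a double bond, C8-C7 rises to a double bond and O4-C3 rises to a double bond, while C5-C8 drops to a single bond. C7 is a stereocentre on the left and a double-bond carbon on the right.

Geometries, harmonic frequencies and energies are all computed at B3LYP-D3(BJ)/def2-SVP in the gas phase; both reaction energies are taken between the separate, relaxed molecules of the two sides, the reactant side's energy being taken off the product side's; throughout this class one molecule becomes two; 298.15 K, every species an ideal gas at 1 atm. This step's reaction energy is 1.5 kcal/mol in electronic energy and -13.3 kcal/mol in free energy: a correction of -14.8 kcal/mol. One molecule ends as two, so vibration has turned into free motion: the entropy term alone comes to -12.3 kcal/mol; zero-point energy and thermal enthalpy make up the other -2.5 kcal/mol of the correction. Leaving the class aside and counting all 8,144 computed steps in which one molecule becomes two, none larger than 24 non-hydrogen atoms, the median of the corrections is -15.1 kcal/mol and four in five fall between -17.1 kcal/mol and -13.3 kcal/mol; where no class is known, take 15.1 kcal/mol off the electronic reaction energy and keep a margin of 2.0 kcal/mol. The margin is too narrow for some kinds of splitting, though, which take off about 18 kcal/mol. For the 492 steps counted in this class alone the correction has a median of -14.5 kcal/mol and spans -15.2 kcal/mol to -13.7 kcal/mol in four cases of five; this step lies inside that range. On a further step of the class the estimate of the reaction energy in free energy is its electronic reaction energy less 14.5 kcal/mol, give or take 0.8 kcal/mol, as far as that range reaches from the median; a margin here is on the correction alone, not on the reaction energy's own accuracy. On this step, by the count of molecules alone, 1.5 kcal/mol less 15.1 kcal/mol gives -13.6 kcal/mol, 0.3 kcal/mol from the computed -13.3 kcal/mol: inside the count's margin of 2.0 kcal/mol. By the class's median, 1.5 kcal/mol less 14.5 kcal/mol, the estimate for this step is -13.0 kcal/mol: a gap of 0.3 kcal/mol to the computed -13.3 kcal/mol, inside the class's margin of 0.8 kcal/mol; here the two rules come equally near.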